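In `COC[C:8]#[N+:6][CH-:7][C:2]1=[C:3]([CH3:4])CCCC1>>COC/[CH:8]=[N:6]/[CH:7]=[C:2]1/CCCC[C:3]1=[CH2:4]`, the nitrile carbon C8 carries a methoxymethyl group and is triply bonded to N6, which bears the formal positive charge. The other neighbour of N6 is C7, which bears the formal negative charge and one hydrogen. The reactant contains a six-membered carbon ring. C7 is joined to the ring atom C2, and C2 is double-bonded to the adjacent ring atom C3. C3 carries the methyl carbon C4, and one of the hydrogens on C4 is H4.

The step drawn here, read from left to right, is a [1,6] shift of hydrogen from a methyl group, cis to the dipole on the far carbon of the vinyl group, to the nitrile carbon of a C-vinyl nitrile ylide, giving a 2-azatriene.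

One bond forms, H4-C8, and one breaks, H4-C4. The drawn structures also demand a new arrangement of the chain between these two carbons: C4-C3 rises to a double bond, C2-C7 rises to a double bond, and C3-C2 drops to a single bond. In the product, C8 holds the former H4 and a double bond to N6, and C3 bears a methylene end.

Three questions are open. Where does H4 stand between C4 and C8 at the transition state? How far has each of its two bonds come? And what has happened along the chain by then?

For what comes next, the charges are IAO charges and the bond orders are of Wiberg's kind, in the IAO basis, at B3LYP-D3(BJ)/def2-SVP. H4 starts with an H4-C4 distance of 1.11 Å at the reactant end of the path, and the optimised saddle point has 1.39 Å for H4-C8 and 1.32 Å for H4-C4 at the transition state. The same structure has an H4-C8 bond order of 0.42 and an H4-C4 bond order of 0.50. H4-C8 has made 46% of its change in bond order, and H4-C4 has made 47% of its change in bond order. H4-C4 and H4-C8 are about equally far along at the transition state.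

Along the chain, the computed structure has a C2-C7 bond order of 1.28 at the transition state, a C3-C2 bond order of 1.49 and a C4-C3 bond order of 1.26. The link from C7 to nitrogen shows an N6-C7 bond order of 1.42.

Does H4 change its charge as it travels between the two carbons? The calculation assigns a charge of 0.13 e on H4 at the reactant end of the path and a charge of 0.13 e on H4 at the transition state.

The transition state is central, and the path runs in one stage.

How high is the climb to this point, and where does the step end? What follows is electronic energy at ωB97M-V/def2-TZVP on geometries from B3LYP-D3(BJ)/def2-SVP in the gas phase, with each barrier counted from the reactant at its lowest located minimum, wherever nothing else is named. The calculation gives a barrier of 16.9 kcal/mol above the reactant at its lowest located minimum, in electronic energy at ωB97M-V/def2-TZVP//B3LYP-D3(BJ)/def2-SVP in the gas phase. The step closes with a reaction energy of -22.5 kcal/mol between the reactant and the product, each at its lowest located minimum, in electronic energy at ωB97M-V/def2-TZVP//B3LYP-D3(BJ)/def2-SVP in the gas phase.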